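What sits on the reacting atoms of `C[C:7](C)=[S+:2][O-:3].CN(C)C(=O)C[C:5]#[CH:1]>>CN(C)C(=O)C[C:5]1=[CH:1][O:3][S:2][C:7]1(C)C`? Two methyl groups stand on C7, the carbon end of the sulfine, whose S2 carries the formal positive charge and whose O3 the negative one. C5, the inner alkyne carbon, bears a methylene that leads to the dimethylamide group, and C1 bears a single hydrogen. As drawn, from left to right, this step is a 1,3-dipolar cycloaddition of a sulfine (a thiocarbonyl oxide) to an alkyne. The bonds to be made are plain from the drawing: C7-C5 and O3-C1 form, and a ring of five atoms closes through C5, C1, O3, S2 and C7. The C7-S2 double bond drops to a single bond, and C5-C1 is drawn triple on the left and double on the right.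

What could be said from these structures with no calculation at hand? The forecaster reasoned that the two methyl groups on C7 would make the approach to C5 costly. It reasoned that the amide stood one carbon away from the alkyne and could not conjugate with it. The forecaster judged that neither partner was activated. It expected the alkyne to need more distortion than an alkene would. All of that should push the barrier up. The forecaster reasoned that two pi bonds would be traded for two new single bonds and that the step would run downhill. It expected the weak sulfur-oxygen bond and the five-membered ring to temper the gain.

A claim about a barrier means little until its zero and its kind of energy are named. Barriers are counted from the separated molecules; unless something else is named they are given in electronic energy, in the gas phase, at ωB97M-V/def2-TZVP//B3LYP-D3(BJ)/def2-SVP. The step faces a 24.2 kcal/mol barrier in electronic energy above the separated molecules at ωB97M-V/def2-TZVP//B3LYP-D3(BJ)/def2-SVP in the gas phase. The blind forecast of 23.0 kcal/mol for the barrier in electronic energy above the separated molecules at ωB97M-V/def2-TZVP//B3LYP-D3(BJ)/def2-SVP in the gas phase was 1.2 kcal/mol too low, which counts as a hit.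

Does a bare electronic figure tell enough? Vibrations enter next, with a 25.7 kcal/mol barrier in electronic energy with zero-point energy above the separated molecules at ωB97M-V/def2-TZVP//B3LYP-D3(BJ)/def2-SVP in the gas phase. Thermal terms bring a 24.9 kcal/mol barrier in enthalpy above the separated molecules at ωB97M-V/def2-TZVP//B3LYP-D3(BJ)/def2-SVP in the gas phase. The free energy of activation is the free-energy difference between the saddle point and the starting state, the quantity on which a rate depends. Here the calculation places a 39.4 kcal/mol barrier in free energy (harmonic, 1 atm) above the separated molecules at ωB97M-V/def2-TZVP//B3LYP-D3(BJ)/def2-SVP in the gas phase. What of the soft vibrations? Their treatment gives a 40.0 kcal/mol barrier in free energy (low modes after Grimme, 1 atm) above the separated molecules at ωB97M-V/def2-TZVP//B3LYP-D3(BJ)/def2-SVP in the gas phase. And the standard state? The two treatments arrive at a 37.5 kcal/mol barrier in free energy (harmonic, 1 M) above the separated molecules at ωB97M-V/def2-TZVP//B3LYP-D3(BJ)/def2-SVP in the gas phase and a 38.1 kcal/mol barrier in free energy (low modes after Grimme, 1 M) above the separated molecules at ωB97M-V/def2-TZVP//B3LYP-D3(BJ)/def2-SVP in the gas phase.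

One doubt remains: from where is the climb counted? The partners can meet in a complex, the minimum at the reactant end of the path. That zero gives a 33.2 kcal/mol barrier in electronic energy above the complex of the two partners at ωB97M-V/def2-TZVP//B3LYP-D3(BJ)/def2-SVP in the gas phase. It also gives a 34.6 kcal/mol barrier in free energy (low modes after Grimme, 1 M) above the complex of the two partners at ωB97M-V/def2-TZVP//B3LYP-D3(BJ)/def2-SVP in the gas phase.

Where does the step lead? The path has a -39.5 kcal/mol reaction energy in electronic energy between the minima at the two ends of the path at ωB97M-V/def2-TZVP//B3LYP-D3(BJ)/def2-SVP in the gas phase. It also has a -48.1 kcal/mol reaction energy in electronic energy between the minima at the two ends of the path at B3LYP-D3(BJ)/def2-SVP in the gas phase. The step has a -48.5 kcal/mol reaction energy in electronic energy between the separate, relaxed molecules of the two sides at ωB97M-V/def2-TZVP//B3LYP-D3(BJ)/def2-SVP in the gas phase. The blind forecast of -38.0 kcal/mol for the reaction energy in electronic energy between the separate, relaxed molecules of the two sides at ωB97M-V/def2-TZVP//B3LYP-D3(BJ)/def2-SVP in the gas phase was 10.5 kcal/mol too high.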